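`[c:4]1c(S(=O)(=O)C)ccc(c1N(C(=O)c1cnn(c1CCC)-c1ccccc1)C[CH:7]=[CH2:6])C`

You have two bonds to account for, C6-C4 and C6-C7, in this reaction: `[c:4]1c(S(=O)(=O)C)ccc(c1N(C(=O)c1cnn(c1CCC)-c1ccccc1)C[CH:7]=[CH2:6])C>>[CH:7]1[CH2:6][c:4]2c(S(=O)(C)=O)ccc(C)c2N(C(=O)c2c(n(-c3ccccc3)nc2)CCC)C1`. C6-C4 is the new bond. C6-C7 turns into a single bond. No bond breaks as drawn. What happens here is a closure of a six-membered ring by an aryl radical onto an allyl group.

What sits at the reacting atoms? C4 is the ring carbon with the open valence, and it stands between the carbon that carries the amide nitrogen and the carbon that carries the methylsulfonyl group. C6 is the terminal methylene of the allyl group. C7 is its neighbour, bonded to the methylene on nitrogen, and in the product C7 is the carbon with the unpaired electron.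

What does that leave open? How close must C6 come to C4 at the transition state? How much does C6-C7 stretch there? How large is the barrier, and where does the step finish?

Take the new bond: you are looking at a C6-C4 distance of 2.42 Å in the transition structure, set beside C6-C4 at 1.52 Å at the product end. Now the double bond: compare a C6-C7 distance of 1.32 Å at the reactant end of the path, a C6-C7 distance of 1.34 Å at the saddle and a C6-C7 distance of 1.49 Å at the path's end.

Now for the energies. Here, gas-phase electronic energy is meant, measured from the minimum on the reactant side. Energies and coordinates come from the neural network potential OrbMol v2. How high is the step, then? The calculation returns a barrier that comes to 1.8 kcal/mol. And where does it finish? The closure comes with a reaction energy that comes to -40.2 kcal/mol from one end of the path to the other. The barrier is that of one starting conformer. The potential aims to copy ωB97M-V in def2-TZVPD.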